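`C=[CH:4][C:8](=C)[C@@H:6](N)[NH:7]C`

Draw the molecule and start at C6: this carbon bears a hydrogen, a free amino group and the methylamino nitrogen N7, so it holds two nitrogens. Next door sits C8, which carries a methylene end through a double bond and also the vinyl carbon C4. That is a diene, with the two-nitrogen carbon attached at its inner carbon C8. The reaction as drawn is `C=[CH:4][C:8](=C)[C@@H:6](N)[NH:7]C>>C=[C:8]=[CH:6]N.C=[CH:4][NH:7]C`.

Reading across the arrow, N7-C4 forms, while C8-C4 and C6-N7 break, and C6-C8 rises to a double bond. The amino group stays on C6, the methylene end stays on C8, and the methyl group stays on N7. One molecule becomes two: an allene with the amino group on its end carbon C6, and the vinyl group now sitting on the methylamino nitrogen. No hydrogen changes its place. C8 gives up a carbon neighbour and C6 gives up a nitrogen neighbour, and those two carbons end up joined by a double bond. At the transition state the reacting atoms C4, C8, C6 and N7 form a ring of four atoms.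

What a chemist wants from the calculation is the height of the climb and the sequence in which these bonds go. The level is B3LYP-D3(BJ)/def2-SVP in the gas phase and the energies are given in electronic energy, unless something else is named; a barrier is counted from the minimum at the reactant end of the path. Bond orders are Wiberg bond orders in the IAO basis.

Start with the three bonds around the moving atoms: N7-C4, C8-C4 and C6-N7. 26% into the stretch of the path in which the bonds change, the electronic energy at B3LYP-D3(BJ)/def2-SVP in the gas phase stands at 59.2 kcal/mol above the minimum at the reactant end of the path; N7-C4 is 1.81 Å long (bond order 0.41), C8-C4 is 1.52 Å long (0.98), C6-N7 is 1.83 Å long (0.71).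

Where does the transition state lie? The transition state lies at 41% of the stretch of the path in which the bonds change. The calculation gives a barrier of 73.5 kcal/mol in electronic energy above the minimum at the reactant end of the path at B3LYP-D3(BJ)/def2-SVP in the gas phase for the climb to it. Beside that stands a barrier of 79.9 kcal/mol in electronic energy above the minimum at the reactant end of the path at ωB97M-V/def2-TZVP//B3LYP-D3(BJ)/def2-SVP in the gas phase.

How far have the three bonds come there? The three forming and breaking bonds have made 47% of their change in bond order at the transition state, on average: by that measure (under 40% early, over 60% late) it is central; where it lies on the way, in per cent of the stretch, is another measure.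

Do the bonds change together or one after the other? Along the path C6-N7 changes before C8-C4, and along the path C8-C4 lags behind N7-C4. Along the path N7-C4 and C6-N7 change together. The path runs in two stages through a single transition state, with no minimum between them.

The bond to read once more is C8-C4, which ties C4 and its methylene end to the rest of the carbon chain. 99% into the stretch of the path in which the bonds change, the electronic energy at B3LYP-D3(BJ)/def2-SVP in the gas phase stands at 44.8 kcal/mol above the minimum at the reactant end of the path; N7-C4 is 1.42 Å long (bond order 1.06), C8-C4 is 2.41 Å long (0.08), C6-N7 is 2.75 Å long (0.01). The point at 99% of that stretch is not the path's end: its energy stands 22.1 kcal/mol above the minimum at the product end of the path. The calculation ends on a 22.7 kcal/mol reaction energy in electronic energy between the minima at the two ends of the path at B3LYP-D3(BJ)/def2-SVP in the gas phase.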